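The bonds that change in `C[C:11]1=[CH:6][CH2:7][CH:8]=[C:9](c2ccoc2)[CH2:4]1>>C[c:11]1[cH:6][cH:7][cH:8][c:9](-c2ccoc2)[cH:4]1.[H][H]` are H7-C7 and C4-H4, which break, and H7-H4, which forms. The step drawn here, read from left to right, is a loss of dihydrogen from a cyclohexa-1,4-diene to an arene. What is the reactant? You are looking at a six-membered carbon ring, `C[C:11]1=[CH:6][CH2:7][CH:8]=[C:9](c2ccoc2)[CH2:4]1`, with one double bond between C11 and C6 and another between C8 and C9. Where do the departing hydrogens sit? C7 and C4 are the two methylene carbons of the ring, and they stand across the ring from each other, with C6 and C11 on one side and C8 and C9 on the other. H7 is one of the two hydrogens on C7, and H4 is one of the two on C4. What else is on the ring? C11 carries a methyl group, C9 carries a furan ring through a carbon that has no bond to the oxygen, and C6 and C8 each carry one hydrogen. What is new in the product? You get a benzene ring, `C[c:11]1[cH:6][cH:7][cH:8][c:9](-c2ccoc2)[cH:4]1`, with one hydrogen each on C7 and C4, and dihydrogen, `[H][H]`, as a separate molecule. On geometries from B3LYP-D3(BJ)/def2-SVP throughout: electronic energies in the gas phase, with barriers from the reactant at its lowest located minimum. At B3LYP/def2-SVP this step's barrier is 49.7 kcal/mol, at B3LYP-D3(BJ)/def2-SVP 47.5 kcal/mol: a move by -2.2 kcal/mol. Its class, 100 steps computed alike, has a median of -2.3 kcal/mol for that change, with eight of ten from -2.5 kcal/mol to -1.9 kcal/mol: this step lies inside that span. What to allow for on a next step of this class computed alike: 0.4 kcal/mol around the barrier at B3LYP/def2-SVP with the class's median added, as in eight of ten or more of these steps. If nothing is added, this step's barrier at B3LYP/def2-SVP is 2.2 kcal/mol off the one at B3LYP-D3(BJ)/def2-SVP; with the median added the sum reads 47.4 kcal/mol and misses by 0.1 kcal/mol: within the allowance. This step does not belong to the 100 steps counted.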